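The forecaster thought first of a four-membered ring closing from two double bonds, and it reasoned that such a closure should be lopsided. Let us put the two molecules on the board before we follow that thought. We have `N[CH:1]=[O:6]` and `[CH2:2]=[N:8]N`, and partner A is `N[CH:1]=[O:6]`, which bears C1 and O6, and partner B is `[CH2:2]=[N:8]N`, which bears C2 and N8. In the drawn product `N[CH:1]1[O:6][CH2:2][N:8]1N` the ring holds four atoms: one oxygen, one nitrogen and two carbons. To get there, N8-C1 forms and C2-O6 forms. C1-O6 drops to a single bond, and C2-N8 drops to a single bond as well. An amino group sits on C1, and another amino group sits on N8.

Now the forecaster's line of thought. The forecaster reasoned, mistakenly, that the amino group on N8 would feed lone-pair density to that nitrogen, so that N8 should be a good nucleophile; in a hydrazone that density goes mainly to the carbon, C2. It reasoned that C1 would be the electrophilic site of the carbonyl group, though tempered by its own amino group. From this the forecaster concluded that the nitrogen-to-carbon contact should be the tighter of the two at the saddle point. The forecaster pictured the oxygen as a weak nucleophile, and it expected the oxygen-to-methylene contact to remain stretched. For the height of the climb, the forecaster argued that closing a small ring would cost energy and that the amide's internal delocalisation would have to be given up in part. It thought that a medium offering nothing to support separated charge would add to the cost. The forecaster judged that, averaged over both new bonds, the saddle point would sit midway along the path.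

We turn to the optimised saddle point, where the reacting atoms form a ring of four atoms. We look at the nitrogen-to-carbon contact to begin with, and the calculation finds an N8-C1 distance of 2.19 Å at the transition state. On that distance, the forecast of 1.75 Å for N8-C1 was 0.44 Å too short. In the finished ring the same pair of atoms stands at an N8-C1 distance of 1.48 Å at the product end of the path.

Next we look across the ring at the oxygen and the methylene carbon. The optimised structure has a C2-O6 distance of 1.58 Å at the transition state. The forecast of 2.05 Å for C2-O6 was 0.47 Å too long. The closed ring shows a C2-O6 distance of 1.42 Å at the product end of the path.

Lengths are one way of asking how far each bond has come, and bond orders are another. A word on definitions for everything that comes next: charges are IAO charges and bond orders are Wiberg bond orders in the IAO basis, at B3LYP-D3(BJ)/def2-SVP. For the two new bonds, the bond order of N8-C1 at the transition state, 0.30, is smaller than that of C2-O6, 0.68. Counted against the product, N8-C1 has covered 33% of the way to its product bond order at the transition state, and C2-O6 has covered 71% of the way to its product bond order. The two bonds drawn double in the starting molecules show a C1-O6 bond order of 1.19 and a C2-N8 bond order of 1.23. The motion across the top is a single imaginary frequency of 668i cm-1, and of the stretching of the two forming bonds in the imaginary mode, C2-O6 makes up 60%.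

Where does the charge go? We compare each atom with itself. N8 has a charge of -0.15 e on N8 at the reactant end of the path and a charge of -0.45 e on N8 at the transition state. C2 has a charge of -0.21 e on C2 at the reactant end of the path and a charge of 0.05 e on C2 at the transition state. Between the two molecules, partner A has given up 0.18 e of charge at the transition state.

Now the height. Our convention: barriers are counted from the separated molecules; unless something else is named they are given in electronic energy, in the gas phase, at ωB97M-V/def2-TZVP//B3LYP-D3(BJ)/def2-SVP. The computed climb comes out as a 52.1 kcal/mol barrier in electronic energy above the separated molecules at ωB97M-V/def2-TZVP//B3LYP-D3(BJ)/def2-SVP in the gas phase. Against that number, the blind forecast of 38.0 kcal/mol for the barrier in electronic energy above the separated molecules at ωB97M-V/def2-TZVP//B3LYP-D3(BJ)/def2-SVP in the gas phase was 14.1 kcal/mol too low.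

What remains on the board is where along the path this saddle point lies. For that, the two forming bonds have made 52% of their change in bond order on average at the transition state. Concerning its position, the blind forecast that the transition state would be central holds: the transition state is central.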